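`C[Si](C)(C)Oc1cc[c:5](-[c:6]2[n:2][o:9][c:1](=O)[o:7]2)cn1>>C[Si](C)(C)Oc1cc[c:5]([N:2]=[C:6]=[O:7])cn1.O=[C:1]=[O:9]`

`O=[c:1]1[o:9][n:2][c:6](-[c:5]2ccc(-c3ncco3)nc2)[o:7]1>>O=[C:1]=[O:9].c1coc(-c2cc[c:5]([N:2]=[C:6]=[O:7])cn2)n1`

Each of the two reactions drawn here, read from left to right, is a loss of carbon dioxide from a dioxazolone to an isocyanate (the Lossen type).

What stays the same in the trimethylsiloxy member and the oxazol-2-yl member is the reacting core: a pyridine ring whose carbon C5 carries a five-membered dioxazolone ring through the C5-C6 bond. That ring runs from C6 through N2, O9, C1 and O7 and closes back on C6, and C1 also bears a carbonyl oxygen outside the ring. One bond forms, C5-N2, and three break: C5-C6, N2-O9 and C1-O7. The pyridine ring thereby ends up on N2. C6-O7 rises to a double bond, and O9-C1 rises to a double bond. The atoms N2, C6 and O7 remain on C5 as an isocyanate group, while C1, O9 and the carbonyl oxygen leave as carbon dioxide. Each member gives its own pyridyl isocyanate and one molecule of carbon dioxide.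

The one group that differs stands on the ring carbon para to C5, which is also bonded to the pyridine nitrogen. In the trimethylsiloxy member that carbon bears an oxygen linked to a silicon with three methyl groups. In the oxazol-2-yl member it bears a five-membered oxazole ring, joined through the carbon between that ring's oxygen and nitrogen. This position is neither a reacting atom nor next to one: three ring bonds separate it from C5. The group reappears unchanged in the isocyanate.

The barriers are told in electronic energy, all of them at B3LYP-D3(BJ)/def2-SVP; gaps of 1.0 kcal/mol or less are left uncalled; the geometries come from the gas phase for both media; both members' barriers are counted from the reactant at its lowest located minimum.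

For the trimethylsiloxy member the barrier in the gas phase is 41.3 kcal/mol, for the oxazol-2-yl member it is 42.0 kcal/mol: the two lie 0.7 kcal/mol apart, too close to call.

The trimethylsiloxy member comes to a barrier of 40.5 kcal/mol in a conductor-like polarizable continuum model of acetonitrile, the oxazol-2-yl member to one of 41.9 kcal/mol, a gap of 1.4 kcal/mol with the trimethylsiloxy member as the lower.

Set against the gas phase, the conductor-like model of acetonitrile moves the trimethylsiloxy member's barrier by -0.8 kcal/mol and the oxazol-2-yl member's by -0.1 kcal/mol; the gap between the two, counted as the oxazol-2-yl member's barrier less the trimethylsiloxy member's, changes from +0.7 kcal/mol to +1.4 kcal/mol, by 0.7 kcal/mol.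

Across 269 counted pairs of 190 reactions in this class, barriers move by 0.7 kcal/mol in the median, gaps by 0.4 kcal/mol, each taken without its sign; in eight of ten pairs the gap moves by 0.9 kcal/mol at most; the order that is called in the gas phase, in 63 pairs, stands in the conductor-like model of acetonitrile in 51, is turned round in none and is too close to call in 12; this pair is among those counted.

Should a further pair of this class come up, what the gap is in the gas phase serves as the estimate in the conductor-like model of acetonitrile, and 0.9 kcal/mol is what eight of ten keep within; against a gap's 0.4 kcal/mol, a barrier's own median move is 0.7 kcal/mol: more, but not twice as much; the 0.9 kcal/mol comes from the spread of the gaps' moves and holds nothing of the error of the continuum model.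

This pair's gap moves by 0.7 kcal/mol, within the 0.9 kcal/mol that eight of ten keep; the order of the two is too close to call in the gas phase and called in the conductor-like model of acetonitrile, with the trimethylsiloxy member the lower.

How often such an estimate holds was counted on some computed cases of the class; for further cases it may hold less often.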